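The forecaster's first thought was that this should be a single ring-closing addition across the triple bond. I retell that reasoning before I touch a number.

I start with what is drawn. Partner A is `[CH2-:7]/[N+:8](C)=[CH:5]/C#N`, which bears C5, C7 and N8, and partner B is `C[C:3]#[C:4]C#N`, which bears C3 and C4. In partner A, N8 sits between two carbons. C7 is a bare methylene end with the formal negative charge. C5 bears a cyano group. N8 also bears a methyl group and the formal positive charge. In partner B, C3 bears a methyl group and C4 bears a cyano group. The product is `C[C:3]1=[C:4](C#N)[CH2:7][N:8](C)[C@H:5]1C#N`, a five-membered ring as drawn. Two bonds form. C5-C3 forms. C7-C4 forms. The triple bond between the two alkyne carbons is drawn as a double bond in the product, and the C5-N8 double bond is drawn there as a single bond.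

Now the reasoning. The forecaster reasoned that the cyano group on C4 would pull electron density out of the triple bond. It reasoned that this should let the alkyne pair with the ylide. The forecaster thought the cyano group on C5 would spread out the negative charge and make the ylide less nucleophilic. On the two new bonds, the forecaster expected unequal lengths. It reasoned that C7 should be the more nucleophilic end and should lead. It thought C5 would be the more stabilised, less reactive carbon. Although the cyano group on C4 makes C3 the more electrophilic alkyne carbon, the forecaster mistakenly argued that the methyl group on C3 should make C3 the less electrophilic one. So C7-C4 was expected to be the shorter forming bond, and C5-C3 was expected to lag. On the barrier, the forecaster reasoned that an alkyne should be stiffer than an alkene. It thought the stabilised ylide would react less readily. It expected the cyano group on the alkyne and the energy released on ring closure to keep the barrier from climbing. The forecaster pictured both new bonds still long at the saddle point, so the transition state should come early.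

That is the forecast. Now I go through the calculation, item by item.

What is the shape of the path? As the calculation has it, the path runs in one stage. I commit to one saddle point and look at its geometry.

I take the bond at the cyano-bearing carbon of partner A. The optimised saddle point has C5-C3 at 2.36 Å at the transition state. For this distance, the forecast of 2.48 Å for C5-C3 was 0.12 Å too long, which counts as a hit.

Next the bond at the methylene end. Here the same structure shows C7-C4 at 2.45 Å. The forecast of 2.22 Å for C7-C4 was 0.23 Å too short. The guess that C7-C4 would be the shorter forming bond did not hold.

At the other end of the path I find C5-C3 at 1.53 Å at the product end of the path and C7-C4 at 1.52 Å. Those are the lengths the two contacts are heading for.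

How far have the bonds come in bond order? A convention before I go on: the charges are IAO charges and the bond orders are of Wiberg's kind, in the IAO basis, at B3LYP-D3(BJ)/def2-SVP. With that fixed, C5-C3 has covered 26% of the way to its product bond order at the transition state. Likewise, C7-C4 has covered 20% of the way to its product bond order. The triple bond of partner B shows a bond order of 2.38 for C3-C4. Over the pair, the two forming bonds have made 23% of their change in bond order on average. On where the saddle point lies along the path, the blind forecast that the transition state would be early holds: this is an early transition state.

How much charge moves between the partners? In the computed charges, partner A has given up 0.18 e of charge at the transition state.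

Now the energies. I need the convention here: unless something else is named, an energy here is an electronic energy at ωB97M-V/def2-TZVP on geometries from B3LYP-D3(BJ)/def2-SVP in the gas phase, and a barrier is counted from the complex of the two partners. From end to end, the ring closure comes with a reaction energy of -66.6 kcal/mol in electronic energy between the minima at the two ends of the path at ωB97M-V/def2-TZVP//B3LYP-D3(BJ)/def2-SVP in the gas phase.

What does it cost to bend the partners into shape? On that count, the electronic distortion energy of partner A at B3LYP-D3(BJ)/def2-SVP in the gas phase, 6.6 kcal/mol, is smaller than that of partner B, 9.1 kcal/mol. The full balance is a statement of its own: the 6.6 kcal/mol of electronic energy to distort partner A, the 9.1 kcal/mol of electronic energy to distort partner B and the electronic interaction energy of -18.3 kcal/mol between them add up to the barrier of -2.6 kcal/mol in electronic energy above the separated molecules at B3LYP-D3(BJ)/def2-SVP in the gas phase.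

That leaves the climb from the complex. The computed path has a 7.4 kcal/mol barrier in electronic energy above the complex of the two partners at ωB97M-V/def2-TZVP//B3LYP-D3(BJ)/def2-SVP in the gas phase. Against this value, the blind forecast of 10.5 kcal/mol for the barrier in electronic energy above the complex of the two partners at ωB97M-V/def2-TZVP//B3LYP-D3(BJ)/def2-SVP in the gas phase was 3.1 kcal/mol too high.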